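The first thing the forecaster reasoned on seeing the structures was that a tertiary carbon should carry positive charge well. The reaction in question, as drawn, is `c1(CN([C:7]([O:9][C:2]([CH3:3])(C)C)=[O:1])[C@H]2[C@@H]([C@@H]3C[C@@H](C3(C)C)C2)C)ccc(s1)SC>>C[C@H]1[C@@H](C[C@H]2C[C@@H]1C2(C)C)N([C:7]([OH:1])=[O:9])Cc1sc(SC)cc1.C[C:2](=[CH2:3])C`, and that tertiary carbon bears the label C2. As drawn, the step is a loss of isobutene from a tert-butyl carbamate. In the reactant the carbamate carbon C7 carries the carbonyl oxygen O1 and the oxygen O9, and O9 is joined to C2. C3 is one of the methyl carbons on C2, and H3 is one of its hydrogens. As drawn, O1-H3 forms while O9-C2 and C3-H3 break. C7-O1 turns into a single bond, C7-O9 becomes a double bond, and C2-C3 becomes a double bond.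

The forecaster expected O1 to reach back for H3 while O9-C2 breaks. It pictured a polar transition state with the two changes strongly out of balance. The forecaster expected O9-C2 to stretch far ahead of the proton transfer. It pictured something close to a tert-butyl cation paired with a carbamate anion. The forecaster reasoned that the tertiary centre should stabilise the charge at a late stage of heterolysis. O9-C2 should therefore be longer than in a primary or secondary ester.

The forecaster expected the hydrogen to be in flight at the transition state. It reasoned that donation from nitrogen should make the carbonyl oxygen basic. It thought that a methyl hydrogen next to the cationic centre should be acidic. H3 should sit about central between C3 and O1, and O1-H3 should be somewhat longer than a fully formed bond.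

For the barrier, the forecaster reasoned that the more basic oxygen should help slightly. It also expected a slightly poorer leaving group. The bicyclic substituent and the thienylmethyl group should matter little at their distance from the reacting atoms. In the gas phase charge separation should be costly, so the forecaster expected a heavy enthalpic cost. It also expected the fragmenting transition state to gain entropy and so take something off the free energy barrier.

Now the calculation. OrbMol v2 (a neural network potential) yielded geometries and energies. The potential was trained to match ωB97M-V/def2-TZVPD. A small network taught on like steps at the potential's target DFT level adjusted the electronic energies and left the geometries unchanged. The zero is the path's first minimum, in gas-phase free energy (Grimme's treatment of low modes, at 298 K and 1 atm). For this step the calculation finds a 36.6 kcal/mol barrier. The blind guess of 37.0 kcal/mol for the barrier lies 0.4 kcal/mol over the calculated value. Between the two sides this step has a reaction energy of 8.2 kcal/mol, between the two end minima, where the products lie together as one complex. The barrier belongs to a single initial conformer.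

Next come the bonds themselves. The optimised reactant has O9-C2 of length 1.46 Å at the path's start and C3-H3 at 1.09 Å at the path's start. The optimised product has O1-H3 of length 0.98 Å at the path's product end. The bond orders are Wiberg values, taken from GFN2-xTB. The three bonds that are drawn as forming or breaking appear with O1-H3 with a bond order of 0.29 in the transition state, O9-C2 with a bond order of 0.23 and C3-H3 with a bond order of 0.53. The bonds around C7 appear with C7-O1 with a bond order of 1.32 and C7-O9 with a bond order of 1.40. The carbon pair of the departing fragment appears with C2-C3 with a bond order of 1.35.

The geometry of the saddle point comes last, and the hydrogen's donor has C3-H3 measuring 1.26 Å in the transition structure. The bond to the tertiary carbon appears in the computed structure with O9-C2 of length 2.15 Å in the transition structure. The guess of 2.35 Å for O9-C2 is 0.20 Å longer than the calculated value. The bond to the hydrogen's new partner appears with an O1-H3 separation of 1.38 Å at the saddle. The forecast of 1.30 Å for O1-H3 is 0.08 Å shorter than the calculated value. The correction enters the electronic energy only, and the thermal terms are the potential's own.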